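Start with the drawings. Both reactions use the same nitrone, `C=CC[N+:4](=[CH2:7])[O-:1]`, with an allyl group on N4, a bare methylene end at C7 and the oxygen O1. The alkyne is what changes. One partner is `COB(OC)[C:2]#[CH:8]` and the other is `CC(C)(C)[C:2]#[CH:8]`, and in both the terminal carbon C8 carries hydrogen. The varied group stands on C2, an atom that gains a bond: a dimethoxyboryl group in one member, a tert-butyl group in the other. The first member as drawn is `C=CC[N+:4](=[CH2:7])[O-:1].COB(OC)[C:2]#[CH:8]>>C=CC[N:4]1[CH2:7][C:2](B(OC)OC)=[CH:8][O:1]1`. C7-C2 forms, O1-C8 forms, C2-C8 drops to a double bond and C7-N4 drops to a single bond, so a ring of five atoms closes.

The forecaster reasoned that boron's empty orbital would conjugate with the triple bond and, mistakenly, that this would leave C2 electron-poor and open to attack by C7; such conjugation makes the far carbon, C8, the electron-poor one. The forecaster reasoned that the tert-butyl group would have no such orbital and, probably mistakenly, that it would make C2 the electron-rich carbon; an alkyl group usually makes the terminal carbon, here C8, the richer one. It reasoned that bonding C7 to C2 would then run against the orbital match, mistaking C7 for the nucleophilic end, which in a nitrone is the oxygen. The forecaster thought that the tert-butyl group would also get in the way of C7 and the allyl arm. The forecaster concluded that the dimethoxyboryl member should have the lower barrier, and it expected a clear gap between the two.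

What follows is electronic energy at ωB97M-V/def2-TZVP on geometries from B3LYP-D3(BJ)/def2-SVP in the gas phase, with each barrier counted from the separated molecules, wherever nothing else is named. As to the order of the two barriers, the blind forecast that the dimethoxyboryl member would have the lower barrier holds: the barrier in electronic energy above the separated molecules at ωB97M-V/def2-TZVP//B3LYP-D3(BJ)/def2-SVP in the gas phase for the tert-butyl member, 13.6 kcal/mol, is higher than that for the dimethoxyboryl member, 10.1 kcal/mol. The blind forecast of 6.0 kcal/mol for the gap by which the dimethoxyboryl member would lie below the other, both barriers taken in electronic energy above the separated molecules at ωB97M-V/def2-TZVP//B3LYP-D3(BJ)/def2-SVP in the gas phase, came out 2.5 kcal/mol too large. In the calculation, the barrier in electronic energy above the separated molecules at ωB97M-V/def2-TZVP//B3LYP-D3(BJ)/def2-SVP in the gas phase of the tert-butyl member lies 3.5 kcal/mol above that of the dimethoxyboryl member. At the level of the geometries, the barrier in electronic energy above the separated molecules at B3LYP-D3(BJ)/def2-SVP in the gas phase for the tert-butyl member, 8.8 kcal/mol, is higher than that for the dimethoxyboryl member, 5.2 kcal/mol.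

Next, where the step ends. The calculation has a reaction energy for the dimethoxyboryl member of -48.9 kcal/mol in electronic energy between the separate, relaxed molecules of the two sides at ωB97M-V/def2-TZVP//B3LYP-D3(BJ)/def2-SVP in the gas phase. Beside it stands a reaction energy for the tert-butyl member of -49.9 kcal/mol in electronic energy between the separate, relaxed molecules of the two sides at ωB97M-V/def2-TZVP//B3LYP-D3(BJ)/def2-SVP in the gas phase.

Now to the transition states, where the reacting atoms form a ring of five. The varied group sits on C2. The next bond to ask about is C7-C2. In the optimised structures, C7-C2 at the transition state of the tert-butyl member, 2.23 Å, is shorter than that bond at the transition state of the dimethoxyboryl member, 2.28 Å. By bond order is meant the Wiberg bond order in the IAO basis, at B3LYP-D3(BJ)/def2-SVP. As for how far that bond has come, the share of its change in bond order that C7-C2 has made at the transition state of the dimethoxyboryl member, 30%, and that at the transition state of the tert-butyl member, 33%, are about the same. The transition state is early in both members.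

The other new bond joins the nitrone oxygen to the alkyne carbon that bears hydrogen. At this bond, O1-C8 at the transition state of the dimethoxyboryl member, 1.92 Å, is shorter than that bond at the transition state of the tert-butyl member, 2.12 Å. In bond order, the share of its change in bond order that O1-C8 has made at the transition state of the tert-butyl member, 29%, is smaller than that at the transition state of the dimethoxyboryl member, 37%. Within the one member, at the transition state of the tert-butyl member, C7-C2 and O1-C8 are about equally far along.

How does the barrier in this pair go with the O1-C8 distance at the transition state?

In this pair the lower barrier in electronic energy above the separated molecules at ωB97M-V/def2-TZVP//B3LYP-D3(BJ)/def2-SVP in the gas phase goes with the shorter O1-C8 distance at the transition state.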